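The first reaction starts from `[H]/[O+]=[N:8]\[N:7](C(C)(C)C)[O-:3]` and `[H][H]`. The second reaction starts from `C=[CH:6][OH:1]` and `N/[CH:5]=[CH:9]\O`.

Going through the first one atom by atom, for my own later sanity. N7 is the hub of the nitrogen compound: it carries a tert-butyl group, O3 and N8. O3 has nothing else on it and bears a negative formal charge. N8 stands in a double bond to an unlabelled oxygen, and that oxygen carries a hydrogen and a positive formal charge. The two charges cancel, so the compound is neutral overall. Its partner is plain molecular hydrogen, Ha joined to Hb and nothing else.

The product side is `CC(C)(C)[N:7]([OH:3])[NH:8]O`. Reading the labels across, Ha-Hb breaks. O3-Ha forms, and O3 is now a hydroxyl oxygen on N7. N8-Hb forms, and N8 now bears a hydrogen. The unlabelled oxygen keeps its own hydrogen and is drawn with a single bond to N8, a plain hydroxyl group. Both formal charges are gone from the drawing. N7 is still bonded to the tert-butyl carbon, to O3 and to N8. The hydrogen partner has been split across the nitrogen compound, Ha at one end of the stretch O3, N7, N8 and Hb at the other. New at the end: a structure with two hydroxyl groups, no double bond and no charge anywhere. At the transition state the reacting atoms form a ring of five atoms. They are O3, N7, N8, Hb and Ha.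

Now the second reaction, same treatment. The compound with C6 is a two-carbon alkene: a methylene end is double-bonded to C6, and C6 bears the hydroxyl oxygen O1. The compound with C5 and C9 is a two-carbon alkene as well. C5 bears an amino group, C9 bears a hydroxyl group, and the double bond joins C5 and C9. No formal charge stands anywhere on this side.

The product side is `C=[CH:6][CH:9](O)[CH:5](N)[OH:1]`. C9-C6 forms, a new carbon-carbon link between the two alkenes. C5-O1 forms. C6-O1 breaks, and O1 with its hydrogen ends up on C5. C9-C5 drops to a single bond. The double bond between the methylene end and C6 is still there in the product drawing, and those two carbons now make a vinyl group on C9. New at the end: an unbranched chain of four carbons, running from the methylene end through C6 and C9 to C5. C9 bears its hydroxyl group, and C5 bears the amino group and the hydroxyl group of O1 on one and the same carbon. At the transition state the reacting atoms form a ring of four atoms. They are C6, O1, C5 and C9.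

Side by side now. Two bonds form and one breaks in each reaction. Neither reaction sheds an atom: everything on the starting side stands in the product. The ring at the transition state has five atoms in the first reaction and four in the second. Formal charges appear in the starting drawing of the first reaction alone. The carbons of the tert-butyl group take no part in any bond that forms or breaks, whereas carbon atoms sit at every change in the second reaction. The first reaction has a nitrogen-nitrogen link in its drawings and the second has none; its one nitrogen stays in the amino group throughout.

Looking at where the bonds to hydrogen sit in the two drawings, in the first reaction a hydrogen is among the atoms whose bonds form or break, in the second reaction none is; both start from two molecules and end as one; the two are paired because their electronic barriers lie within 5.0 kcal/mol, their heavy atoms within three, they share no molecule and are not of one class.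

Each barrier is counted from the separated molecules; all stand at ωB97M-V/def2-TZVP on geometries from B3LYP-D3(BJ)/def2-SVP in the gas phase. A frequency calculation at B3LYP-D3(BJ)/def2-SVP gives the zero-point and thermal terms; the temperature is 298.15 K.

The barrier of the first reaction, kind by kind, in kcal/mol: 48.7 (electronic energy), 51.7 (with zero-point energy), 49.7 (enthalpy), 58.8 (free energy, harmonic, 1 atm), 56.9 (free energy, low modes after Grimme, 1 M). The second reaction's barrier in kcal/mol: electronic energy 48.9; with zero-point energy 49.1; enthalpy 48.3; free energy (harmonic, 1 atm) 61.5; free energy (low modes after Grimme, 1 M) 59.7.

At 298.15 K a move of the standard state from 1 atm to 1 M takes 1.9 kcal/mol (RT ln 24.46) off both free-energy barriers: two molecules become one saddle point in each reaction. Apart from the standard state, the last step moves the first reaction's barrier by 0.0 and the second's by +0.1 kcal/mol: the low modes' treatment after Grimme.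

The two barriers, within 1.0 kcal/mol of each other in electronic energy, lie 2.8 kcal/mol apart in free energy (low modes after Grimme, 1 M), the second reaction's the higher. Step by step, the first reaction's barrier less the second's changes by +2.8 with zero-point energy, by -1.2 on the way to enthalpy, by -4.1 on the way to free energy and by -0.1 kcal/mol in the last step: together -2.6 kcal/mol, from -0.2 kcal/mol in electronic energy to -2.8 kcal/mol in free energy (low modes after Grimme, 1 M); a plus raises the first reaction's barrier against the second's. The largest of the four parts is that of the step to free energy; in 42 of every 100 pairs of this kind (a hydrogen at the changing bonds in one reaction alone; both from two molecules to one) chosen as this one is, computed alike, in which one step leads at all, the same step leads; the parts of the step to free energy and of zero-point energy have opposite signs. From enthalpy to free energy (harmonic, 1 atm) the second reaction's barrier shifts by +13.2 and the first reaction's by +9.1 kcal/mol; 4.1 kcal/mol lies between the two steps, and the higher one is the second reaction's. The first reaction: translation +8.4, rotation +0.9, vibrations -0.2 kcal/mol: together the step of +9.1 kcal/mol from enthalpy to free energy (harmonic, 1 atm). The second reaction: translation +10.6, rotation +5.3, vibrations -2.7 kcal/mol: together the step of +13.2 kcal/mol from enthalpy to free energy (harmonic, 1 atm). The gap between the two steps comes from the motion of whole molecules (translation and rotation), 6.6 kcal/mol; 2.5 kcal/mol of it is taken back by the vibrations; the larger of the two differences comes from the motion of whole molecules in 82 of 100 pairs of this kind in which this step leads. In 67 of 100 pairs of this kind the zero-point step is the lower where a hydrogen is among the atoms whose bonds form or break; in this pair it is the other way round; here every pair of the kind is counted, whichever step leads, and only the two zero-point steps are compared.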